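What does the step `C=C[C:1]#[N+:8][O-:6].CCN(C)[C:9]#[N:3]>>C=C[c:1]1[n:8][o:6][c:9](N(C)CC)[n:3]1` do to its labelled atoms, and what barrier does the calculation give for it? In `C=C[C:1]#[N+:8][O-:6]` a vinyl group sits on C1, and a triple bond joins C1 to N8, which bears a formal positive charge and is bonded in turn to O6, the end atom of the chain, with a formal negative charge. In `CCN(C)[C:9]#[N:3]` the carbon C9 carries an amino nitrogen with one methyl and one ethyl group, and a triple bond joins C9 to N3, which carries no group at all. None of the five atoms C1, N8, O6, C9 and N3 bears a hydrogen, and neither reactant holds a ring. As drawn, from left to right, this step is a 1,3-dipolar cycloaddition of a nitrile oxide to a nitrile. Two bonds form: C1-N3 links the carbon of the nitrile oxide to the nitrogen of the nitrile, and O6-C9 links the oxygen of the nitrile oxide to the carbon of the nitrile. With the product written in localised bonds, the triple bond C1-N8 drops to a double bond and the triple bond N3-C9 drops to a double bond. N8 and O6 stay bonded to each other. The vinyl double bond and the methyl and ethyl groups on the amino nitrogen stand unchanged on both sides of the arrow. What is new in `C=C[c:1]1[n:8][o:6][c:9](N(C)CC)[n:3]1` is a five-membered ring of two carbons, two nitrogens and one oxygen, with the vinyl group on C1, the amino group on C9 and no formal charge on N8 or O6. Barriers from the separated molecules, in electronic energy, in the gas phase, on geometries optimised at B3LYP-D3(BJ)/def2-SVP. This step's barrier reads 6.0 kcal/mol at B3LYP-D3(BJ)/def2-SVP and 10.5 kcal/mol at ωB97M-V/def2-TZVP, a move by +4.5 kcal/mol. In its class, 32 steps computed alike, the same change comes to +3.8 kcal/mol in the median and to between +3.2 kcal/mol and +4.5 kcal/mol in eight of ten: this step lies at the upper edge of that span. What to allow for on a next step of this class computed alike: 0.7 kcal/mol around the barrier at B3LYP-D3(BJ)/def2-SVP with the class's median added, as in eight of ten or more of these steps. For this step too the sum came within the allowance: 9.8 kcal/mol, 0.7 kcal/mol from its barrier at ωB97M-V/def2-TZVP; taken as it is, the barrier at B3LYP-D3(BJ)/def2-SVP misses that at ωB97M-V/def2-TZVP by 4.5 kcal/mol; this step is one of the 32 steps counted.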